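`[CuH:1]<-1<-2(<-[CH:2](CSc3n4c(cnn3)cnc4C)=[CH2:3]2)<-[P](C(C)C)(C(C)C)CC[P]1(C(C)C)C(C)C`

I begin with the organic partner, an alkene whose carbons C2 and C3 are both held on Cu1. C3 is a terminal methylene. C2 carries one hydrogen and a methylene group, and that group leads through a sulfur atom to a fused aromatic ring system with a methyl group on it. I write the step down: `[CuH:1]<-1<-2(<-[CH:2](CSc3n4c(cnn3)cnc4C)=[CH2:3]2)<-[P](C(C)C)(C(C)C)CC[P]1(C(C)C)C(C)C>>[Cu:1]<-1(<-[P](C(C)C)(CC[P]1(C(C)C)C(C)C)C(C)C)[CH2:3][CH2:2]CSc1n2c(cnc2C)cnn1`. Arrows mark ligand atoms that lend electrons to the metal, and arrows from neighbouring carbons stand for one side-on hold. Now I read the metal. At the start Cu1 carries bis(diisopropylphosphino)ethane. Both phosphorus atoms sit on Cu1, each with two isopropyl groups, and H1 sits there too, beside the alkene unit. Which atoms move? The step is the shift of a hydride from copper to the inner carbon of a bound alkene. The final drawing is an alkyl copper complex, with Cu1 on C3. As drawn, C2-H1 forms while Cu1-H1 and Cu1-C2 break. Which carbon takes H1, and what decided that? The direction of addition was fixed by the drawing and not found by the calculation, and the direction with Cu1 on C2 is not part of this account. Does any other part of the molecule get a try? No other reactive group of the molecule was tried. Which spin state do I carry along the path? The complex was computed as a singlet throughout. Behind both energies and geometries stands a neural network potential named OrbMol v2; the potential was trained to reproduce ωB97M-V/def2-TZVPD, and a small network, taught at that level on copper hydride insertions that leave copper on the inner carbon and on like steps at other metals, but on none that leave copper on the end carbon, corrected both geometries and energies. I take the shape first, and I look at Cu1. Cu1-H1 passes from 1.59 Å at the start to 1.61 Å at the saddle. At the start Cu1-C2 is 2.16 Å, at the transition state 2.08 Å. Then I turn to the alkene unit. C2-C3 is 1.36 Å at the start and 1.42 Å at the transition state. Then I follow the carbon that receives H1. C2-H1 is 1.66 Å at the saddle. Bond lengths at the end are not given, as too few were checked. Last come the energies. The scale is gas-phase electronic energy, from the first minimum. The profile opens with a climb of 6.7 kcal/mol to the saddle point. The barrier comes from a single initial conformer. Now I read the whole step. Counted from the start, the final form is 17.4 kcal/mol lower. I add one last note to my page. Zero-point energy is not part of the electronic energies, while a hydrogen moves in this step.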